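At the reactant end of the path there are two molecules, and the whole change is drawn in one line: `c1csc([C:6]#[N+:8][O-:5])c1.C[C:4](C(F)(F)F)=[O:1]>>C[C@:4]1(C(F)(F)F)[O:5][N:8]=[C:6](c2cccs2)[O:1]1`. One partner is `[O-:5][N+:8]#[C:6]c1cccs1`. Its C6 carries the thiophene ring and is joined by a triple bond to N8, which bears a formal positive charge. N8 is bonded in turn to O5, which bears a formal negative charge. The other partner is `C[C:4](=[O:1])C(F)(F)F`. Its C4 carries a methyl group and a trifluoromethyl group and is joined by a double bond to O1.

Reading across the arrow, two new bonds have to form: C6-O1 and O5-C4. They join the two ends of the chain of three atoms to the two atoms of the carbonyl group. A ring of five atoms closes. It runs from C4 through O5, N8, C6 and O1 back to C4. As drawn on the right, C6-N8 is a double bond, O5-N8 and O1-C4 are single bonds, and the formal charges are gone. As drawn, from left to right, this step is a 1,3-dipolar cycloaddition of a nitrile oxide to a carbonyl group.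

Two conventions apply to the path. Unless something else is named, barriers are counted from the complex of the two partners and given in electronic energy, in the gas phase, at B3LYP-D3(BJ)/def2-SVP. In the same way, by bond order is meant the Wiberg bond order in the IAO basis.

Where does the transition state lie? The transition state is reached at 46% of the stretch of the path in which the bonds change.

How far apart are C6 and O1, and O5 and C4, at this point, and where does the energy stand? 46% into the stretch of the path in which the bonds change, the electronic energy at B3LYP-D3(BJ)/def2-SVP in the gas phase stands at 15.8 kcal/mol above the complex of the two partners; C6-O1 is 2.00 Å long (bond order 0.29), O5-C4 is 2.01 Å long (0.34).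

How high is the barrier of the step? The calculation arrives at a barrier of 15.8 kcal/mol above the complex of the two partners, in electronic energy at B3LYP-D3(BJ)/def2-SVP in the gas phase. Beside it stands a barrier of 14.8 kcal/mol above the complex of the two partners, in electronic energy at ωB97M-V/def2-TZVP//B3LYP-D3(BJ)/def2-SVP in the gas phase.

How far have the bond changes come at the transition state? Judged by how far the bond changes have come at the transition state, 32% on average (under 40% early, over 60% late), the transition state is early; the per cent of the stretch says where it lies on the way, which is another measure. Along the path the bonds change in one stage.

How long are C6-O1 and O5-C4 further on, and where does the energy stand there? 96% into the stretch of the path in which the bonds change, the electronic energy at B3LYP-D3(BJ)/def2-SVP in the gas phase stands at 14.9 kcal/mol below the complex of the two partners; C6-O1 is 1.45 Å long (bond order 0.95), O5-C4 is 1.52 Å long (0.86).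

At 96% of that stretch the path is not yet at its end: the energy there lies 11.4 kcal/mol above the minimum at the product end of the path. The step has a reaction energy that comes to -26.3 kcal/mol between the minima at the two ends of the path, in electronic energy at B3LYP-D3(BJ)/def2-SVP in the gas phase. On the same geometries the more reliable ωB97M-V/def2-TZVP gives this step a reaction energy of -36.6 kcal/mol.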